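The question: describe the transition state and the energy of the step `[CH:8](=[CH:9]\C(=O)c1c2c(c(O)cc1)CC(C)(O2)C)/c1c(nn(c1)-c1ccccc1)-c1ccc(Cl)cc1.[cH:3]1o[cH:2][cH:5][cH:4]1>>c1([C@H:8]2[C@H:2]3O[C@H:3]([CH:4]=[CH:5]3)[C@@H:9]2C(=O)c2c3c(CC(C)(C)O3)c(cc2)O)cn(-c2ccccc2)nc1-c1ccc(cc1)Cl`. Which new bond has the shorter length at the transition state, and what is the barrier?

The reaction is a Diels-Alder reaction.

In the substrate, C9 and C8 are the carbons of the alkene. C9 carries the carbonyl group, whose carbon is joined to a benzene ring bearing a hydroxyl group and a fused five-membered ring with oxygen. C8 carries a pyrazole ring, which bears a phenyl group on nitrogen and a chlorophenyl group on carbon. In the furan, C2 and C3 are the ring carbons next to oxygen; C5 sits beside C2 and C4 beside C3. C8-C2 and C9-C3 form, and in the product the oxygen bridges C2 and C3. C9-C8 drops to a single bond, C2-C5 and C4-C3 drop to single bonds, and C5-C4 becomes double. Behind both energies and geometries stands a neural network potential named OrbMol v2. The potential imitates ωB97M-V/def2-TZVPD. A small network trained on similar steps at the potential's target DFT level corrected both geometries and energies.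

C8 and C9 carry different groups. Do the new bonds at these two carbons differ at the transition state? C8-C2 at the saddle point, 2.00 Å, is shorter than C9-C3, 2.21 Å. Beside these stand C8-C2 measuring 1.56 Å at the end of the path and C9-C3 measuring 1.57 Å at the path's product end.

Throughout, GFN2-xTB gave both the charges and the Wiberg bond orders. How far have the bonds changed at the saddle point? The new bonds show a bond order of 0.43 for C8-C2 in the transition structure and a bond order of 0.31 for C9-C3. The alkene bond has a bond order of 1.36 for C9-C8. Within the furan ring, the calculation returns a bond order of 1.28 for C2-C5, a bond order of 1.55 for C5-C4 and a bond order of 1.32 for C4-C3.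

Which partner gives electrons to the other? The furan has given up electron density at the saddle point, and the substrate has taken up electron density at the transition state.

What is the barrier, and where do the two sides stand in energy? The zero is the isolated molecules, with gas-phase electronic energy. The calculation shows an 18.0 kcal/mol barrier. For the step as a whole, the computed result is an energy change of -13.0 kcal/mol between the isolated, relaxed molecules of the two sides. The barrier rests on a single initial conformer. The carbonyl group on the alkene lies under the diene (endo), and the other approach is not told here.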